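`COC(=O)[C:2]#[N+:3][N-:4]C.C=[C:9]=[CH2:1]`

An ester group sits on C2 and a methyl group on N4 in the step drawn as `COC(=O)[C:2]#[N+:3][N-:4]C.C=[C:9]=[CH2:1]>>C=[C:9]1[N:4](C)[N:3]=[C:2](C(=O)OC)[CH2:1]1`. As drawn, from left to right, this step is a 1,3-dipolar cycloaddition of a nitrile imine to an alkene.

What is each molecule on the left? In `C[N-:4][N+:3]#[C:2]C(=O)OC` the reacting chain is C2, N3 and N4: C2 is triply bonded to N3, which carries a formal positive charge, and N4, singly bonded to N3, carries a formal negative charge. Its partner `C=[C:9]=[CH2:1]` is allene, three carbons in a row joined by two double bonds; C9 is the middle carbon and C1 one of the two methylene ends.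

What stands on the right? `C=[C:9]1[CH2:1][C:2](C(=O)OC)=[N:3][N:4]1C` is a single molecule with no formal charges and a ring of five atoms, which runs C1, C2, N3, N4, C9.

Which bonds are new, and which are gone? C2-C1 and N4-C9 form, and these two new bonds join the partners. No bond breaks: C2-N3 drops from a triple to a double bond, and C1-C9 drops to a single bond.

What sits at the two allene carbons in the ring? C1 is a methylene group of the ring, and C9 carries a double bond to a methylene group outside the ring.

One set of geometries, optimised at B3LYP-D3(BJ)/def2-SVP, serves both levels; the energies are electronic, in the gas phase; a reaction energy is the difference between the separate, relaxed molecules of the two sides. From M06-2X/def2-TZVP to ωB97M-V/def2-TZVP this step's reaction energy goes from -85.8 kcal/mol to -88.7 kcal/mol: the reaction energy shifts by -2.9 kcal/mol. Within the class, over 323 counted steps, the median shift is -3.4 kcal/mol, with eight of ten between -4.1 kcal/mol and -2.9 kcal/mol; this step, one of those counted, lies at the upper end of that span. For a further step of this class, the class's rule gives that step's reaction energy at ωB97M-V/def2-TZVP as the one at M06-2X/def2-TZVP less 3.4 kcal/mol, allowing 0.7 kcal/mol, as far as that span reaches from the median; that margin is on the change of level alone. This step by the rule: -85.8 kcal/mol less 3.4 kcal/mol comes to -89.2 kcal/mol; at ωB97M-V/def2-TZVP the calculation gives -88.7 kcal/mol; the two values lie 0.5 kcal/mol apart, inside the margin.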